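Question: in `C[N:6]([O:8]N)[C@@H:4](C)[NH2:5]>>C[N:6]([NH2:5])[C@H:4](C)[O:8]N`, which has come furthest at the transition state, the bond between the ring-free methylated nitrogen and the oxygen of its aminooxy group, or one of the other three changing bonds?

Answer. The reactant `C[N:6]([O:8]N)[C@@H:4](C)[NH2:5]` is an open chain: a carbon bearing a methyl group and an amino group is joined to a methylated nitrogen that bears an aminooxy group. In the product `C[N:6]([NH2:5])[C@H:4](C)[O:8]N` the amino group and the aminooxy group have changed places. N6-N5 forms, C4-O8 forms, C4-N5 breaks and N6-O8 breaks.

The Wiberg bond orders (IAO basis, at B3LYP-D3(BJ)/def2-SVP) of the bonds that change, each at the reactant end of the path, at the transition state and at the product end: N6-N5 0.05, 0.65, 1.02; C4-O8 0.02, 0.20, 0.96; C4-N5 1.03, 0.62, 0.02; N6-O8 0.94, 0.18, 0.05.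

In the ring of four reacting atoms, among the bonds that form or break the one furthest along at the transition state is N6-O8, which breaks, at 85% of its change in bond order; the one least far along is C4-O8, which forms, at 19%. N6-O8 joins the methylated nitrogen to the aminooxy oxygen, and C4-O8 joins that oxygen to the carbon bearing the methyl group. In the mode that belongs to the single imaginary frequency of 910i cm-1 at the transition state, C4-O8 and C4-N5 have the largest shares of the stretching of the four forming and breaking bonds: 34% and 30%.

Again reactant end, transition state, product end of the path: the labelled atoms' IAO charges, at B3LYP-D3(BJ)/def2-SVP, in e: N5 -0.54, -0.42, -0.45; C4 0.10, 0.19, 0.20; O8 -0.27, -0.61, -0.33; N6 -0.11, -0.09, -0.18.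

O8 is the oxygen of the aminooxy group, bonded on its other side to a terminal amino nitrogen, and of the three places it is at the transition state that O8 is most negative: by 0.34 e against the reactant end of the path, by 0.28 e against the product end. N5 is the nitrogen of the amino group that leaves the carbon for the methylated nitrogen, and among the labelled atoms N5 has become more positive by 0.12 e on the way to the transition state, more than any other.

The Wiberg orders of an atom's own changing bonds, summed at the reactant end of the path, then at the transition state, then at the product end: O8 (C4-O8 and N6-O8): 0.96, 0.38, 1.01, with its lowest value at the transition state; N5 (N6-N5 and C4-N5): 1.08, 1.27, 1.04, with its highest value at the transition state.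

Of every 100 labelled atoms, in the steps computed for this set as this one was, that have two or more changing bonds and are more negative at the transition state than at either end of the path, the sum of these bonds' orders is lowest at the transition state, by 0.10 or more against both ends, in 95, neither lowest nor highest by that much in 5, and highest in 0; O8 is one of the 95 with the lowest sum at the transition state.

For this exchange of the amino group and the aminooxy group the calculation gives an 80.2 kcal/mol barrier in electronic energy above the minimum at the reactant end of the path at ωB97M-V/def2-TZVP//B3LYP-D3(BJ)/def2-SVP in the gas phase.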